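Groups at the reacting atoms, as drawn in `CC(C)[C@@]1(C)C[C@H:3]2[C:8](=O)[O:7][C@@H:6]1[CH:5]=[CH:2]2>>O=[C:8]=[O:7].CC(C)[C@@]1(C)C[CH:3]=[CH:2][CH:5]=[CH:6]1`: C3 bears one hydrogen, the carbonyl carbon C8, the alkene carbon C2 and a methylene group, while C6 bears one hydrogen, the ring oxygen O7, the alkene carbon C5 and the ring carbon that carries a methyl and an isopropyl group.

The step drawn here, read from left to right, is a retro-Diels-Alder loss of carbon dioxide from the bicyclic adduct of a 2-pyrone and an alkene.

The left side is one molecule, `CC(C)[C@@]1(C)C[C@@H:3]2[CH:2]=[CH:5][C@H:6]1[O:7][C:8]2=O`, in which three bridges of two atoms each link C3 and C6: the ester bridge of C8 and O7, the alkene bridge of C2 and C5, and the bridge of the methylene group and the carbon with the methyl and isopropyl groups. The right side is two molecules: carbon dioxide, `O=[C:8]=[O:7]`, and the diene `CC(C)[C@]1(C)[CH:6]=[CH:5][CH:2]=[CH:3]C1`, a six-membered carbon ring with two double bonds. Two bonds break, C3-C8 and C6-O7. No pair of atoms gets a new bond. O7-C8 rises to a double bond, and C8 ends up with its two oxygens and nothing else. C3-C2 rises to a double bond, C5-C6 rises to a double bond, and C2-C5 drops to a single bond. C3 and C6 are drawn with defined stereochemistry on the left side; in the diene each is an alkene carbon with one hydrogen.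

A reaction energy is the difference between the separate, relaxed molecules of the two sides; the comparison is of electronic energies in the gas phase; the geometries come from B3LYP-D3(BJ)/def2-SVP and stay the same at both levels. For this step the calculation gives a reaction energy of -2.8 kcal/mol at M06-2X/def2-TZVP and of -1.4 kcal/mol at ωB97M-V/def2-TZVP, a shift of +1.4 kcal/mol. In this class, with 384 steps counted, the shift has its median at +1.8 kcal/mol; +1.4 kcal/mol to +2.4 kcal/mol holds eight of ten; this step is among those counted and lies at the lower end of that span. With a further step of this class in hand, add 1.8 kcal/mol to the value at M06-2X/def2-TZVP, and the result estimates that step's reaction energy at ωB97M-V/def2-TZVP, usually to within 0.6 kcal/mol, as far as that span reaches from the median; the margin tells how well the one level can stand in for the other in this class, not how accurate either is. For this step the rule yields -2.8 kcal/mol plus 1.8 kcal/mol, that is -1.0 kcal/mol; the calculation at ωB97M-V/def2-TZVP has -1.4 kcal/mol, 0.4 kcal/mol away, inside the margin.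

How often such an estimate holds was counted on some computed cases of the class; for further cases it may hold less often.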